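What can you say about this barrier before anything is computed for this molecule? Start with the drawings, as you do when no machine is at hand.

The reactant is `c1cncnc1`, a six-membered ring holding two nitrogen atoms. With labels it reads `c1c[cH:1][n:9]cn1`. Look at C1: it carries H1, and its neighbour in the ring is N9. Now look at the product, `c1c[c-:1][nH+:9]cn1`. Where has H1 gone? It sits on N9, which now bears a formal positive charge, while C1 bears a formal negative one. The ring atoms keep their places. What must happen to the bonds, then? C1-H1 breaks, and N9-H1 forms. The hydrogen hops from one atom to its direct neighbour, so at the transition state the reacting atoms C1, H1 and N9 form a ring of three atoms.

That much you read with your eyes. Now, which other reactions can you lean on, and what makes them one group?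

The members of the class share this much: N9-H1 forms, and C1-H1 breaks, from one reactant molecule, in the data set of Grambow, Pattanaik and Green, computed anew at B3LYP-D3(BJ)/def2-SVP. Nothing else is shared by rule. The numbers of the class are counted over 52 of the reactions of this class from the data set of Grambow, Pattanaik and Green that we have computed anew, drawn by lot, each with a path of our own that joins its two ends.

Before you borrow a number from such a group, ask how good the borrowing is among its own members. For that you need to know how the energies are counted: barriers are counted from the minimum at the reactant end of the path; unless something else is named they are given in electronic energy, in the gas phase, at ωB97M-V/def2-TZVP//B3LYP-D3(BJ)/def2-SVP. Tested on itself, the card shows a mean absolute error of 7.1 kcal/mol for the card's own estimate of the barrier in electronic energy (the median of the other members), each member left out in turn. How often does it land close? In the same test, for 25% of the members the left-out estimate lies within two kcal/mol of the calculated barrier.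

With that warning in your notes, take the anchor. The members yield a median barrier of the class of 75.6 kcal/mol in electronic energy above the minimum at the reactant end of the path. Beside it stands a median reaction energy of the class of 49.7 kcal/mol in electronic energy. Remember what these are: medians, and a median is not this reaction's own value.

Now turn the card on our molecule. How did it do? Here the class card's estimate of 75.5 kcal/mol for the barrier in electronic energy above the minimum at the reactant end of the path at ωB97M-V/def2-TZVP//B3LYP-D3(BJ)/def2-SVP in the gas phase, made without this reaction, came out 12.4 kcal/mol too low.

And what does the molecule's own path say? For the hop of H1 the calculation finds a barrier of 87.9 kcal/mol in electronic energy above the minimum at the reactant end of the path at ωB97M-V/def2-TZVP//B3LYP-D3(BJ)/def2-SVP in the gas phase. Across the step as a whole it has a reaction energy of 41.5 kcal/mol in electronic energy between the minima at the two ends of the path at ωB97M-V/def2-TZVP//B3LYP-D3(BJ)/def2-SVP in the gas phase. As for where the saddle point lies along the way, this is a central transition state.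

The energies are done; what about the geometry at the saddle point? Take the card again. Its saddle points show a median N9-H1 length of 1.18 Å at the transition states of the class and a 90th-percentile N9-H1 length of 1.27 Å. For the other bond you have a 90th-percentile C1-H1 length of 1.60 Å.

Can the card place H1 in our own molecule? For the bond to nitrogen, the class card's estimate of 1.18 Å for N9-H1 at the transition state, made without this reaction, came out 0.01 Å too short. For the bond to carbon, the class card's estimate of 1.39 Å for C1-H1 at the transition state, made without this reaction, came out 0.03 Å too long. Write down, finally, the lengths at this reaction's own saddle point, where the optimised structure has 1.19 Å for N9-H1 and 1.36 Å for C1-H1 at the transition state.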